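Let us start with what is drawn on the board. One molecule is `CC(=O)[N-:4]/[N+:5](C)=[N:6]/C`, a chain of three nitrogens. N4, at one end of the chain, carries the formal negative charge and an acetyl group. N5, in the middle, carries the formal positive charge and a methyl group. N6, at the other end, carries a methyl group of its own, and a double bond joins it to N5.

The other molecule is `CO[CH:7]=[CH2:9]`. Its two reacting carbons are joined by a double bond. C7 carries a methoxy group and one hydrogen, and C9 is a methylene end.

Now the product, `CO[C@H:7]1[N:6](C)[N:5](C)[N:4](C(C)=O)[CH2:9]1`. It is a five-membered ring of three nitrogens and two carbons, and as drawn it carries no formal charges. The labels tell us how the ends pair up: N6 bonds to C7, the carbon with the methoxy group, and N4 bonds to C9, the methylene end. So two bonds form, N6-C7 and N4-C9. N6-N5 drops to a single bond, and C7-C9 drops to a single bond. The acetyl group stays on N4, the methyl groups stay on N5 and N6, and the methoxy group stays on C7.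

That leaves us with open questions. Where along the path does the transition state lie? How high is it? Do N6-C7 and N4-C9 change together, or one after the other? The path we follow runs through the exo transition state.

We need two conventions for what comes next. Unless something else is named, an energy here is an electronic energy at B3LYP-D3(BJ)/def2-SVP in the gas phase, and a barrier is counted from the complex of the two partners. Also, by bond order is meant the Wiberg bond order in the IAO basis.

We begin at the reactant end, with the two gaps that the new bonds must close, N6 to C7 and N4 to C9. In the calculation, at 4% of the stretch of the path in which the bonds change the electronic energy at B3LYP-D3(BJ)/def2-SVP in the gas phase is 8.3 kcal/mol above the complex of the two partners, with N6-C7 at 2.61 Å (bond order 0.06), N4-C9 at 2.61 Å (0.06).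

Next we look for the top of the path. On the computed path, the transition state comes at 51% of the stretch of the path in which the bonds change. Judged by how far the bond changes have come, the transition state is early.

How high is that top? The calculation gives a barrier of 17.5 kcal/mol in electronic energy above the complex of the two partners at B3LYP-D3(BJ)/def2-SVP in the gas phase. Right beside it stands a barrier of 23.0 kcal/mol in electronic energy above the complex of the two partners at ωB97M-V/def2-TZVP//B3LYP-D3(BJ)/def2-SVP in the gas phase.

Now we take up the order of the two new bonds along the stretch. On the computed path, N6-C7 reaches half of its change at 58% of the stretch of the path in which the bonds change, and N4-C9 reaches half of its change at 60% of that stretch. As for the overall form of the reaction, the path runs in one stage.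

We move on toward the product end and look once more at the two new bonds. There, at 76% of the stretch of the path in which the bonds change the electronic energy at B3LYP-D3(BJ)/def2-SVP in the gas phase is 6.3 kcal/mol above the complex of the two partners, with N6-C7 at 1.77 Å (bond order 0.74), N4-C9 at 1.86 Å (0.70).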